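`C[NH:3]C.[H]/[N:9]=[N:8]\O`

Two bonds have to be made and one broken. N3-N9 forms between the amine nitrogen and the nitrogen that carries hydrogen in the partner; H3-N8 forms at the neighbouring nitrogen, the one that bears the hydroxyl group; N3-H3 breaks. The reactants are `C[NH:3]C` and `[H]/[N:9]=[N:8]\O`, and the product is `C[N:3](C)[NH:9][NH:8]O`. Read from the drawn structures, the amine adds across the nitrogen-nitrogen double bond: N3 goes to one end, H3 to the other, and N8-N9 drops to a single bond. At the saddle point the reacting atoms H3, N3, N9 and N8 form a ring of four atoms.

The structures give the connectivity and nothing on the cost. How high is the barrier for handing over H3 within such a ring while N3 attaches to N9? And how does the number depend on the level that is asked? The convention comes before any value: the level is B3LYP-D3(BJ)/def2-SVP in the gas phase and the energies are given in electronic energy, unless something else is named; a barrier is counted from the separated molecules. The saddle point and the minima on both sides were optimised at this level alone; every other level enters as a single point on those geometries.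

For the level of the geometries, the calculation finds a barrier of 59.7 kcal/mol in electronic energy above the separated molecules at B3LYP-D3(BJ)/def2-SVP in the gas phase. The next level to consult keeps the basis set, and there the result is a barrier of 64.2 kcal/mol in electronic energy above the separated molecules at B3LYP/def2-SVP//B3LYP-D3(BJ)/def2-SVP in the gas phase. As for the shift, in electronic energy in the gas phase, the change from B3LYP-D3(BJ)/def2-SVP to B3LYP/def2-SVP//B3LYP-D3(BJ)/def2-SVP raises the barrier, counted from the separated molecules, by 4.4 kcal/mol. The remaining level differs from the geometry's own in both parts of its name, and the computed value is a barrier of 62.4 kcal/mol in electronic energy above the separated molecules at ωB97M-V/def2-TZVP//B3LYP-D3(BJ)/def2-SVP in the gas phase. Set against the level of the geometries, in electronic energy in the gas phase, the change from B3LYP-D3(BJ)/def2-SVP to ωB97M-V/def2-TZVP//B3LYP-D3(BJ)/def2-SVP raises the barrier, counted from the separated molecules, by 2.6 kcal/mol.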